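Which bonds change between the labelled atoms in `C[CH:1]=[N+:3]=[N-:2].N#CC[C:4]#[CH:8]>>C[C@@H:1]1[N:3]=[N:2][CH:8]=[C:4]1CC#N`? As drawn, C1 of the diazo compound carries a methyl group and one hydrogen and is bonded to N3, the central nitrogen with the formal positive charge, and the terminal N2 has the formal negative charge; in the alkyne, C4 carries a methylene group bearing the cyano group, and C8 is the terminal carbon with one hydrogen. As drawn, from left to right, this step is a 1,3-dipolar cycloaddition of a diazo compound to an alkyne. Two bonds form: C1-C4 joins the diazo carbon to the inner alkyne carbon, and N2-C8 joins the terminal nitrogen to the terminal alkyne carbon. C1-N3 drops to a single bond, and C4-C8, triple in the alkyne, drops to a double bond. The product is a five-membered ring of C1, N3, N2, C8 and C4, neutral at every atom. C1 is a stereocentre in the product, bonded to N3, C4, the methyl group and hydrogen. Every barrier is taken from the separated molecules; every barrier here is an electronic energy at B3LYP-D3(BJ)/def2-SVP; the structures are the gas-phase ones throughout, and a solvent model is laid on them in single-point calculations. This step has a barrier of 11.2 kcal/mol in a conductor-like polarizable continuum model of acetonitrile and one of 10.8 kcal/mol in the SMD (solvation model based on density) continuum model of acetonitrile; that makes a shift of -0.4 kcal/mol. Across the 520 steps counted in this class, the shifts centre on a median of -0.8 kcal/mol, with eight of ten inside -1.3 kcal/mol to -0.2 kcal/mol; this step belongs to those counted and lies within that span. As for a further step of this class, the barrier in the SMD model of acetonitrile is estimated as the one in the conductor-like model of acetonitrile less 0.8 kcal/mol, in most cases within 0.6 kcal/mol, the span's greatest distance from the median; what the margin covers is the shift's spread among the counted steps, not a model's error; the margin of this class is larger than half of its median shift (0.6 kcal/mol against 0.8 kcal/mol): in eight of ten counted steps the barrier shifts the same way, by -1.3 kcal/mol at one end and -0.2 kcal/mol at the other. Taking this step as the case, 11.2 kcal/mol less 0.8 kcal/mol is 10.4 kcal/mol; the barrier computed in the SMD model of acetonitrile is 10.8 kcal/mol; the gap, 0.4 kcal/mol, lies inside the margin; the barrier in the conductor-like model of acetonitrile, left as it is, lies just as far from the value computed in the SMD model of acetonitrile, 0.4 kcal/mol.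

How often such an estimate holds was counted on some computed cases of the class; for further cases it may hold less often.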